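A chemist handed this step blind can read the two drawn structures and the bonds that change, and gets no energy, no distance and no charge from the calculation. The drawing is `Fc1ccccc1[C:8]([C:6]1=[C:5]([CH3:9])CCC1)=[O:7]>>Fc1ccccc1/[C:8](=[C:6]1\CCC[C:5]1=[CH2:9])[OH:7]`. The step drawn here, read from left to right, is a [1,5] sigmatropic shift of hydrogen from a methyl group, cis to the carbonyl group, to the oxygen of an enone or enal, giving a dienol.

Reading from the left, C5 and C6 are joined by the double bond of a five-membered ring. C5 carries the methyl carbon C9, and C6 carries the carbonyl carbon C8. C8 also bears O7 and a benzene ring with a fluorine beside the point of attachment. On the right, H9 has moved from C9 to O7: H9-C9 breaks and H9-O7 forms. C9-C5 rises to a double bond, which leaves a methylene end on the ring, and C6-C8 rises to a double bond. C5-C6 drops to a single bond, and C8-O7 drops to a single bond.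

The forecaster reasoned that the step would be costly. It reasoned that a strong carbon-hydrogen bond must break while the carbonyl double bond would be given up for an enol oxygen-hydrogen bond. The forecaster expected the dienol to be noticeably less stable than the ketone. It expected that O7 would have to point toward the methyl group, and it thought the aryl ring would add a mild cost. The forecaster assumed that neither the fluorine nor the aryl ring would take a direct part. The forecaster concluded that these costs would fix the height of the barrier at one firm figure.

For the saddle point, the forecaster pictured H9 sitting between C9 and O7, with both partial bonds stretched beyond their normal values. It expected H9-C9 to be somewhat longer than H9-O7. The forecaster reasoned that an endothermic step should lean toward the product, and that the hydrogen itself would sit near the midpoint. The forecaster concluded that the transition state would be central.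

Now for the computed structures and energies. Here the level is ωB97X-D/def2-SVP//B3LYP-D3(BJ)/def2-SVP in the gas phase, energies are told in electronic energy and a barrier is measured from the minimum at the reactant end of the path, save where something else is named. The path has a single stage, and the saddle point on it has a single imaginary frequency of 1764i cm-1. Of the stretching of the two forming and breaking bonds in the imaginary mode, H9-O7 makes up 54%. Between the ketone and the dienol the calculation has a reaction energy of 13.6 kcal/mol at ωB97X-D/def2-SVP//B3LYP-D3(BJ)/def2-SVP in the gas phase, in electronic energy, between the minima at the two ends of the path.

How much do the surroundings matter for the climb? At B3LYP-D3(BJ)/def2-SVP, in electronic energy, the SMD (solvation model based on density) continuum model of acetonitrile in place of the gas phase raises the barrier, counted from the reactant at its lowest located minimum, by 1.3 kcal/mol. At B3LYP-D3(BJ)/def2-SVP, in electronic energy, the SMD (solvation model based on density) continuum model of toluene in place of the gas phase moves the barrier, counted from the reactant at its lowest located minimum, by 0.7 kcal/mol: the two values count as about the same.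

Next comes the height of the climb itself. Keeping the structures of the saddle point and of the minima on both sides as B3LYP-D3(BJ)/def2-SVP gave them, the barrier in electronic energy above the minimum at the reactant end of the path in the gas phase is 27.9 kcal/mol at B3LYP-D3(BJ)/def2-SVP, 33.2 kcal/mol at M06-2X/6-31G(d), 30.9 kcal/mol at M06-2X/def2-TZVP, 26.3 kcal/mol at PBE0-D3(BJ)/def2-SVP and 30.4 kcal/mol at ωB97X-D/def2-SVP. The blind forecast of 41.0 kcal/mol for the barrier in electronic energy above the minimum at the reactant end of the path at ωB97X-D/def2-SVP//B3LYP-D3(BJ)/def2-SVP in the gas phase turned out 10.6 kcal/mol too high.

Now the hydrogen on its way across. The starting ketone has H9-C9 measuring 1.10 Å at the reactant end of the path. The optimised saddle point has H9-C9 measuring 1.40 Å at the transition state. The forecast of 1.38 Å for H9-C9 turned out 0.02 Å too short, which counts as a hit.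

On the oxygen side, the finished dienol has H9-O7 measuring 0.97 Å at the product end of the path. Back at the saddle point, the structure has H9-O7 measuring 1.24 Å at the transition state. The forecast of 1.28 Å for H9-O7 turned out 0.04 Å too long, which counts as a hit.

That leaves the look of the saddle point as a whole. The bond orders are of Wiberg's kind, in the IAO basis and the charges are IAO charges, at B3LYP-D3(BJ)/def2-SVP. Around the hydrogen the calculation finds an H9-O7 bond order of 0.43 at the transition state and an H9-C9 bond order of 0.43. Along the carbon chain the saddle point has a C9-C5 bond order of 1.37 and a C6-C8 bond order of 1.35. The ring bond and the carbonyl bond stand at a C5-C6 bond order of 1.36 and a C8-O7 bond order of 1.37.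

The charges give one more view of the moving atoms. H9 starts with a charge of 0.14 e on H9 at the reactant end of the path and comes to a charge of 0.27 e on H9 at the transition state. O7 starts with a charge of -0.42 e on O7 at the reactant end of the path and comes to a charge of -0.44 e on O7 at the transition state.

Back to the hydrogen's bonds and the distance they have covered. H9-C9 has covered 56% of the way to its product bond order, and H9-O7 has covered 52% of the way to its product bond order. At the transition state, H9-C9 and H9-O7 are about equally far along. On average the two forming and breaking bonds stand at 54% of their change in bond order at the transition state. The blind forecast that the transition state would be central holds: this is a central transition state.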